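`Cc1c[n:4][c:6]([NH:2][C:7](/[C:1](=C/C2CCCC2)c2ccc(S(C)(=O)=O)cc2)=[O:3])s1`

Beside the carbonyl carbon C7 sits C1, an alkene carbon that carries a phenyl ring with a methylsulfonyl group at its far end and a double bond out to a carbon bearing a cyclopentyl ring; O3 is the carbonyl oxygen. On N2 sit H2 and C6, and C6 belongs to a methylthiazole ring, bonded to N4 and to the ring sulfur. We put it on the board: `Cc1c[n:4][c:6]([NH:2][C:7](/[C:1](=C/C2CCCC2)c2ccc(S(C)(=O)=O)cc2)=[O:3])s1`

The step is a turn about the carbon-nitrogen bond of an N-aryl amide. We follow C7-N2 as the turning bond, with the thiazole ring swinging at one end and the alkene and its aryl group anchored at the other. The geometries and energies were taken from the neural network potential OrbMol v2.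

The drawing leaves us with questions. Which group ends up facing O3? How do the groups on N2 pass the carbonyl? Does C7-N2 stretch on the way up, and does C7-C1 respond? Does N2 stay flat, and does the thiazole ring hold still? What does the whole trip cost?

C6 and H2 trade places: C6 is on the side of O3 in the starting form, H2 in the final form. In the starting form the dihedral angle O3-C7-N2-H2 is about 180°, at the top of the barrier 76°, in the final form about 0°. At the top of the barrier the torsion angle O3-C7-N2-C6 comes to -61°; it is about 0° in the starting form and about -155° in the final form. At the top of the barrier both groups on N2 lean toward O3, one on each face of the carbonyl plane. We take the bond lengths next. C7-N2 measures 1.46 Å at the top of the barrier, against 1.37 Å in the starting form and 1.39 Å in the final form. C7-C1 measures 1.49 Å at the top of the barrier, against 1.50 Å in the starting form and 1.50 Å in the final form. Now we count around the nitrogen. At the top of the barrier the angle sum at N2 comes to about 345°; it is 360° in the starting form and 355° in the final form. The departure from flat about C6-N2 is about 0° in the starting form, about 35° at the top of the barrier and about 50° in the final form.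

The potential aims to copy ωB97M-V with def2-TZVPD. A turn about C6-N2 comes with the motion.

The measure is gas-phase electronic energy, from the first minimum. We climb a barrier of 17.6 kcal/mol. The path began from one starting conformer. Counted from the start, the final form is 3.0 kcal/mol higher. From there we read a return barrier of 14.6 kcal/mol. Only one of the two ways over the top was computed.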